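`[CH2:7]=[N+:9]=[N-:2].C[C:1]([N+](=O)[O-])=[CH2:5]`

Let us take this case slowly, and you keep the drawing in front of you. Start with the ring of five atoms in which the bonds change: C7, N9 and N2 from one molecule, C5 and C1 from the other. Go round it once: C7, N9, N2, C5, C1, and back to C7.

Where do these atoms come from? The three-atom chain belongs to `[CH2:7]=[N+:9]=[N-:2]`, with a methylene end at C7, a formally positive N9 in the middle and a formally negative N2 at the far end. The two carbons belong to `C[C:1]([N+](=O)[O-])=[CH2:5]`. There C1 carries a methyl group and a nitro group, and C5 is a plain methylene end.

What must happen for the ring to close? Look at the product, `C[C@@:1]1([N+](=O)[O-])[CH2:7][N:9]=[N:2][CH2:5]1`. Two bonds are needed. C7-C1 forms. N2-C5 forms. Inside the partners, C7-N9 drops to a single bond and C1-C5 drops to a single bond. What you end up with is a ring that holds a nitrogen-nitrogen double bond, and C1 in it has four neighbours, of which C5 and C7 differ only in their labels.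

Now the open questions. How high is the climb? Where on the path does the transition state lie? And how do the two new bonds stand relative to one another there? You can read none of this off the drawing.

Two conventions, and then we walk. For the energies, the level is B3LYP-D3(BJ)/def2-SVP in the gas phase and the energies are given in electronic energy, unless something else is named; a barrier is counted from the complex of the two partners. For the bonds, bond orders are Wiberg bond orders in the IAO basis.

Begin at the reactant end and look at the two gaps that have to close, the one between C7 and C1 and the one between N2 and C5. In the calculation, at 1% of the stretch of the path in which the bonds change the electronic energy at B3LYP-D3(BJ)/def2-SVP in the gas phase is 5.2 kcal/mol above the complex of the two partners, with C7-C1 at 2.74 Å (bond order 0.05), N2-C5 at 2.57 Å (0.07).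

Next, the top. What does it cost to get there? The computed path has a barrier in electronic energy above the complex of the two partners at B3LYP-D3(BJ)/def2-SVP in the gas phase that comes to 15.4 kcal/mol. Single-point energies on the same geometries yield a barrier in electronic energy above the complex of the two partners at ωB97M-V/def2-TZVP//B3LYP-D3(BJ)/def2-SVP in the gas phase that comes to 17.4 kcal/mol.

Where does that top sit? On the computed path, the transition state lies at 43% of the stretch of the path in which the bonds change. And judged by how far the bond changes have come, the transition state is early.

How do the two new bonds compare at that point? According to the computed bond orders, at the transition state, N2-C5 and C7-C1 are about equally far along. Is there any resting place on the way? As for the profile, the path runs in one stage.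

Now go on to the product end and look once more at the same two contacts, which by now are the two new sides of the ring. There, at 99% of the stretch of the path in which the bonds change the electronic energy at B3LYP-D3(BJ)/def2-SVP in the gas phase is 22.5 kcal/mol below the complex of the two partners, with C7-C1 at 1.61 Å (bond order 0.92), N2-C5 at 1.60 Å (0.94).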